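Two bonds have to be made in `Br[C:2]([CH:1]=[CH2:5])=[CH2:4].c1coc(C[CH:7]=[O:9])c1>>Br[C:2]1=[CH:1][CH2:5][O:9][C@@H:7](Cc2ccco2)[CH2:4]1`: C4-C7 and C5-O9. Along with them, C7-O9, C4-C2 and C1-C5 each drop to a single bond, and C2-C1 rises to a double bond. The step drawn here, read from left to right, is a hetero-Diels-Alder reaction of a diene with a heterodienophile.

Reading the structures, the diene `[CH2:5]=[CH:1][C:2](=[CH2:4])Br` has two methylene ends. C4 is the end attached to the bromine-bearing C2, and C5 is the end attached to C1. The partner `[O:9]=[CH:7]Cc1ccco1` offers its carbonyl group, with C7 as the carbon and O9 as the oxygen, and a furylmethyl group sits on C7. In the product, O9 stands between C5 and C7, bromine is still on C2, the furan ring is untouched, and C2-C1 is the double bond of the new ring.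

The saddle point for this step and the minima on both sides were optimised at B3LYP-D3(BJ)/def2-SVP. At the saddle point, the reacting atoms form a ring of six atoms, and the shape is exo. Three questions are open. How high does this saddle point stand at the level of its own geometry? What energy separates the two sides of the step? And how far do those two numbers differ from level to level?

Here the level is B3LYP-D3(BJ)/def2-SVP in the gas phase, energies are told in electronic energy and a barrier is measured from the separated molecules, save where something else is named. For the saddle point, the calculation finds a barrier of 17.9 kcal/mol above the separated molecules, in electronic energy at B3LYP-D3(BJ)/def2-SVP in the gas phase. For the step as a whole, the figure is a reaction energy of -29.8 kcal/mol between the separate, relaxed molecules of the two sides, in electronic energy at B3LYP-D3(BJ)/def2-SVP in the gas phase.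

The series opens with B3LYP/6-31G(d). This single point assigns the saddle point a barrier of 25.4 kcal/mol above the separated molecules, in electronic energy at B3LYP/6-31G(d)//B3LYP-D3(BJ)/def2-SVP in the gas phase. The two sides of the step are then separated by a reaction energy of -24.7 kcal/mol between the separate, relaxed molecules of the two sides, in electronic energy at B3LYP/6-31G(d)//B3LYP-D3(BJ)/def2-SVP in the gas phase. Set against B3LYP-D3(BJ)/def2-SVP, B3LYP/6-31G(d)//B3LYP-D3(BJ)/def2-SVP raises the barrier, counted from the separated molecules, by 7.5 kcal/mol; both barriers are in electronic energy in the gas phase.

Next comes PBE0-D3(BJ)/def2-TZVP. Here the saddle point carries a barrier of 18.7 kcal/mol above the separated molecules, in electronic energy at PBE0-D3(BJ)/def2-TZVP//B3LYP-D3(BJ)/def2-SVP in the gas phase. The step as a whole comes out with a reaction energy of -34.2 kcal/mol between the separate, relaxed molecules of the two sides, in electronic energy at PBE0-D3(BJ)/def2-TZVP//B3LYP-D3(BJ)/def2-SVP in the gas phase. Set against B3LYP-D3(BJ)/def2-SVP, PBE0-D3(BJ)/def2-TZVP//B3LYP-D3(BJ)/def2-SVP moves the barrier, counted from the separated molecules, by 0.8 kcal/mol: the two values count as about the same; both barriers are in electronic energy in the gas phase.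

The series closes with ωB97X-D/def2-SVP. The calculation now yields a barrier of 21.3 kcal/mol above the separated molecules, in electronic energy at ωB97X-D/def2-SVP//B3LYP-D3(BJ)/def2-SVP in the gas phase. For the two sides of the step it yields a reaction energy of -35.8 kcal/mol between the separate, relaxed molecules of the two sides, in electronic energy at ωB97X-D/def2-SVP//B3LYP-D3(BJ)/def2-SVP in the gas phase. Set against B3LYP-D3(BJ)/def2-SVP, ωB97X-D/def2-SVP//B3LYP-D3(BJ)/def2-SVP raises the barrier, counted from the separated molecules, by 3.4 kcal/mol; both barriers are in electronic energy in the gas phase.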